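Reading the drawing for what sits on the reacting atoms, here is the step: `C=[C:3]=[C:6](C)[N:8]=[C:9](C)[CH3:2]>>C=[C:3]([C:6](C)=[N+:8]=[C-:9]C)[CH3:2]`. In this step, as in every member of its class, a carbon-carbon bond forms, a carbon-carbon bond breaks, a carbon-nitrogen single bond becomes a double bond and a carbon-carbon double bond becomes a single bond; the members are steps that start from one molecule, all from a public data set and recomputed here. The class takes in which changing bonds share an atom and leaves out all else in a structure; in size the members go up to 9 non-hydrogen atoms. The reactant `C=[C:3]=[C:6](C)[N:8]=[C:9](C)[CH3:2]` is an open chain of carbon and nitrogen, neutral as drawn. At one end stands an allene unit: a methylene end double-bonded to C3, and C3 double-bonded to C6. C3 carries no hydrogen and no further group. C6 carries a methyl group and a single bond to N8. N8 carries no hydrogen, and its double bond to C9 makes an imine unit. C9 carries two methyl groups, and C2 is the carbon of one of them. Along the chain, the way from C2 to C3 runs over C9, N8 and C6. C2-C9 breaks and C2-C3 forms, which takes that methyl group from C9 to C3. C6-C3 drops to a single bond, and C6-N8 rises to a double bond. In the product `C=[C:3]([CH3:2])[C:6](C)=[N+:8]=[C-:9]C`, C3 bears the new methyl group beside the methylene end and C6, N8 stands between two double bonds with a formal plus charge, and C9 bears one methyl group and a formal minus charge. Measured from the minimum at the reactant end of the path, the two barriers share one level, B3LYP-D3(BJ)/def2-SVP, which also gave geometries and harmonic frequencies; the gas counts as ideal, 1 atm, 298.15 K; in this class one molecule passes through the saddle point. From electronic to Gibbs free energy a barrier adds three changes: zero-point energy, thermal enthalpy, and entropy times minus the temperature. This step's barrier is 74.9 kcal/mol in electronic energy and 73.0 kcal/mol in free energy: a correction of -1.9 kcal/mol. The class is counted over 36 steps: their median correction is -2.3 kcal/mol, and four in five of them fall between -3.8 kcal/mol and -0.8 kcal/mol; the step told here lies inside that range. An estimate for a further step of the class: its electronic barrier with 2.3 kcal/mol taken off, give or take 1.5 kcal/mol; at least four counted steps in five bear that out. For this step the median correction gives 72.6 kcal/mol, the computed barrier 73.0 kcal/mol: a gap of 0.4 kcal/mol, inside the margin.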